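`[CH2:4]1[N:7]([C:6]([c:3]2[nH]c3c(cccc3)[cH:5]2)=[O:2])[CH2:1]CC2(C1)C[C@@H](N(C2)C(=O)C1CC1)C(O)=O`

Your eye goes first to the bond C6-N7, the part that moves in this molecule:

`[CH2:4]1[N:7]([C:6]([c:3]2[nH]c3c(cccc3)[cH:5]2)=[O:2])[CH2:1]CC2(C1)C[C@@H](N(C2)C(=O)C1CC1)C(O)=O`

What kind of motion is this? The motion is a rotation about the bond from carbon to nitrogen in a tertiary amide. On one side of the axis, C6 carries O2 and C3, and C3 belongs to the five-membered ring of an indole, beside the ring nitrogen. On the other side, N7 sits in a piperidine ring and holds the methylenes C1 and C4. The far position of that ring is a spiro centre shared with a five-membered ring, which bears a carboxylic acid and, on its nitrogen, a cyclopropanecarbonyl group. Both geometries and energies were produced by OrbMol v2 (a neural network potential). Set the calculation aside for a moment and hear the forecast first.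

A forecaster studied the drawing alone. The forecaster took C1 and C4 for nearly equivalent ring methylenes and the spiro centre for too remote to matter, which made the path almost a degenerate swap. The cost, in that reading, came from breaking the overlap between the nitrogen lone pair and the carbonyl, with a simple dialkyl amide as the yardstick. The electron-rich indole, attached through C3, donated into the carbonyl and competed with the nitrogen, which weakened the partial double bond in the starting form. The ring methylene away from O2 also crowded C3 and the hydrogen at C5, pushing the indole out of plane, and the forecaster saw the saddle point relieving that contact and letting the indole lie flat against the carbonyl. Both effects pointed to a barrier below the yardstick. The hydrogen on the indole nitrogen counted for little, as its weak contact with O2 persisted throughout, and the forecaster pictured N7 pyramidalising and C6-N7 stretching toward a single bond at the saddle point.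

What did the calculation find? Energies are gas-phase electronic energy, counted from the starting form. It gives an 8.3 kcal/mol barrier. The barrier is that of one starting conformer. End minus start comes to 0.1 kcal/mol, and the two count as level. The side of O2 is held by C1 at the start and by C4 at the end. The potential stands in for ωB97M-V/def2-TZVPD.

How does the bond turn? The dihedral angle O2-C6-N7-C1 moves from about 0° at the start to 61° in the transition state and to about 145° at the end, and the torsion angle O2-C6-N7-C4 is about -145° at the start, -60° in the transition state and about 0° at the end. At the transition state both groups on N7 lean toward O2, one on each face of the carbonyl plane. The angle sum at N7 reads about 330° at the transition state, against 353° at the start and 352° at the end.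

What happens to the axis itself? C6-N7 goes from 1.38 Å at the start to 1.45 Å at the saddle and to 1.38 Å at the end. For the axis at the saddle point the guess, 1.45 Å, equals what was computed. C6-O2 is 1.22 Å at the start, 1.21 Å in the transition state and 1.22 Å at the end.

And the indole side? C6-C3 turns as well on the way. The twist about C6-C3 (zero when flat) goes from about 35° at the start to about 0° at the saddle and to about 35° at the end. At the start C6-C3 is 1.49 Å, at the saddle point 1.46 Å, at the end 1.49 Å. Just one of the two paths over the top was followed.

How did the forecast fare on the barrier? On the barrier the forecaster gave 14.0 kcal/mol, which is 5.7 kcal/mol too high.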